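How far has the one new bond come by the time this molecule reaches its saddle point? Here is the reaction as drawn: `CC(C)C[C:5]#[N+:9][CH-:3][C:7](C#N)=[CH2:1]>>CC(C)C[C:5]1=[N:9][CH:3]=[C:7](C#N)[CH2:1]1`. As drawn, from left to right, this step is a 1,5-electrocyclisation of a C-vinyl nitrile ylide.

Read the left side with me. C5 carries the isobutyl group and is triply bonded to N9, which bears the positive charge. N9 is joined to C3, which bears one hydrogen and the negative charge. C3 is joined to C7, and C7 holds the cyano group and a double bond to the methylene end, C1. The product on the right holds a five-membered ring.

What has to change? C5-C1 forms and closes the ring, and no bond breaks as drawn. Around the chain, C5-N9 goes from triple to double, C7-C1 drops to a single bond, and C3-C7 rises to a double bond. So what do you ask? How long is the new bond at the saddle point, where on the path does that point lie, and how do the charges on its two carbons compare along the way?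

Start with the distance. The optimised structure has C5-C1 measuring 2.45 Å at the transition state, and the ring in the product has C5-C1 measuring 1.51 Å at the product end of the path. To put a figure on progress, note that charges are IAO charges and bond orders are Wiberg bond orders in the IAO basis, at B3LYP-D3(BJ)/def2-SVP. C5-C1 has made 24% of its change in bond order at the transition state, and the saddle point has a C5-C1 bond order of 0.33. Along the chain you find a C3-C7 bond order of 1.29, a C7-C1 bond order of 1.49 and a C5-N9 bond order of 1.96. The link between C3 and N9, drawn single on both sides, shows a C3-N9 bond order of 1.38.

Now the charges. The open chain has C5 with a charge of 0.01 e at the reactant end of the path and C1 with a charge of -0.30 e. The same pair then appears as C5 with a charge of 0.09 e at the transition state and C1 with a charge of -0.32 e.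

Where does that place the saddle point? The saddle point is early, and the path has a single stage.

How high is the climb? From here on, what follows is enthalpy at ωB97M-V/def2-TZVP on geometries from B3LYP-D3(BJ)/def2-SVP in the gas phase, with each barrier counted from the minimum at the reactant end of the path, wherever nothing else is named. In the calculation, the barrier in enthalpy above the minimum at the reactant end of the path in the gas phase, always with the saddle point and the minima on both sides as optimised at B3LYP-D3(BJ)/def2-SVP, comes to 11.3 kcal/mol at B3LYP-D3(BJ)/def2-SVP, 11.6 kcal/mol at M06-2X/def2-TZVP, 10.6 kcal/mol at PBE0-D3(BJ)/def2-SVP, 10.2 kcal/mol at ωB97X-D/6-311+G(d,p) and 8.8 kcal/mol at ωB97M-V/def2-TZVP. And where does the step end? The ring lies at a reaction energy of -51.2 kcal/mol at ωB97M-V/def2-TZVP//B3LYP-D3(BJ)/def2-SVP in the gas phase, in enthalpy, between the minima at the two ends of the path.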